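The reaction is `C[C:6](=O)[C:1](C)(C)/[CH:9]=[CH:5]\C>>C[C:6](=O)[CH:5](C)[CH:9]=[C:1](C)C`. How high is the barrier of this step, and which of the two bonds to the acetyl carbon, the one that breaks or the one that forms, has made the greater share of its change at the transition state? The convention for the answer: the level is B3LYP-D3/TZVP in the gas phase and the energies are given in electronic energy, unless something else is named; a barrier is counted from the reactant as the data set optimised it on its own. The saddle point and the energies, at B3LYP-D3/TZVP, come from the RGD1 data set, which assigned the saddle point to this reaction with a trained classifier and reports no path followed from it at a DFT level; ours, on the data set's geometries, are the bond orders and charges, at B3LYP-D3(BJ)/def2-SVP.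

What do the structures show? In the reactant the carbonyl carbon C6 is bonded to C1, a carbon that also bears two methyl groups and the alkene carbon C9. C9 is doubly bonded to C5, which bears a methyl group and a hydrogen. In the product C6 is bonded to C5, and the double bond stands between C9 and C1.

Which bonds change, then? C1-C6 breaks and C6-C5 forms. C1-C9 rises to a double bond, and C9-C5 drops to a single bond. The acetyl group changes its place from one terminus of a three-carbon unit to the other, and the double bond changes place in the opposite sense.

What kind of transition state does that ask for? C6 has to be in contact with both C1 and C5, which are held apart by C9 alone, so the reacting atoms C6, C1, C9 and C5 make up a ring of four.

How closely is the acetyl carbon held by either terminus in that ring? The geometry of the saddle point shows 2.15 Å for C6-C5 and 2.12 Å for C1-C6 at the transition state.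

What do the bond orders say of the same picture? A word on terms: by bond order is meant the Wiberg bond order in the IAO basis, by charge the IAO charge, at B3LYP-D3(BJ)/def2-SVP on the data set's geometries. For the two bonds to the acetyl carbon the calculation gives a C1-C6 bond order of 0.35 at the transition state and a C6-C5 bond order of 0.35. For the three-carbon unit it gives a C1-C9 bond order of 1.25 and a C9-C5 bond order of 1.26.

How far has each of the two bonds to C6 come, counted as a share of its own change between reactant and product? On that measure C1-C6 has made 63% of its change in bond order, and C6-C5 has made 37% of its change in bond order. C1-C6 is further along than C6-C5 at the transition state.

Where does the saddle point stand between the two sides? On average the two forming and breaking bonds have made 50% of their change in bond order on average at the transition state, and the saddle point is central.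

How high is the climb to this four-membered arrangement? The calculation gives a barrier of 59.2 kcal/mol in electronic energy at B3LYP-D3/TZVP in the gas phase (above the reactant as the data set optimised it on its own).

How do the two sides compare in energy? The calculation gives a reaction energy in electronic energy at B3LYP-D3/TZVP in the gas phase (between the molecules of the two sides, each as the data set optimised it on its own) that comes to -3.7 kcal/mol. For the back reaction it gives a reverse barrier of 62.9 kcal/mol in electronic energy at B3LYP-D3/TZVP in the gas phase (above the product as the data set optimised it on its own).

The answer: a barrier of 59.2 kcal/mol in electronic energy at B3LYP-D3/TZVP in the gas phase (above the reactant as the data set optimised it on its own); C1-C6 further along than C6-C5 at the transition state.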